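`O=[N+]([O-])c1ccc([C:10]2=[C:2](Cl)[C:3](=[O:4])[C:6](=[O:8])[O:7]2)cc1`

The bonds that have to be broken are O7-C6 and C6-C3, in this reaction: `O=[N+]([O-])c1ccc([C:10]2=[C:2](Cl)[C:3](=[O:4])[C:6](=[O:8])[O:7]2)cc1>>[O+:8]#[C-:6].O=[N+]([O-])c1ccc([C:10](=[O:7])[C:2](Cl)=[C:3]=[O:4])cc1`. The step drawn here, read from left to right, is a loss of carbon monoxide from a furan-2,3-dione to an alpha-oxoketene. Every other change joins atoms already bonded in the reactant, so nothing forms between atoms that start apart, and what remains are changes of bond order. The reactant is a five-membered ring of C10, C2, C3, C6 and O7, with O7 as its sole ring oxygen and a double bond between C10 and C2. C6 bears O8 as a carbonyl oxygen and is bonded to both O7 and C3. C3 bears O4 as a second carbonyl oxygen, so the two carbonyl carbons stand next to each other in the ring. C2 carries the chlorine atom. C10 is bonded to O7 and carries a phenyl ring with a nitro group para to C10. The chlorine and the aryl group stay on C2 and C10 on both sides of the arrow, and the nitro group keeps its formal charges. C6 stands between the two bonds that break, and it departs with O8 as the one atom still attached. C6-O8 rises to a triple bond, drawn with a negative formal charge on C6 and a positive one on O8. The other product is an open chain running from C10 through C2 to C3. O7 now bears C10 alone, and O7-C10 rises to a double bond, a ketone carbonyl on the aryl group. C2-C10 drops to a single bond and C3-C2 rises to a double bond. C3 now bears two double bonds, to C2 and to O4. On geometries from B3LYP-D3(BJ)/def2-SVP throughout: electronic energies in the gas phase, with barriers from the reactant at its lowest located minimum. 33.4 kcal/mol at M06-2X/def2-TZVP, 31.8 kcal/mol at ωB97M-V/def2-TZVP: this step's barrier moves by -1.6 kcal/mol between the two. Of its class 219 steps are computed alike: for them that move has a median of -1.0 kcal/mol, and eight of ten lie between -1.5 kcal/mol and -0.4 kcal/mol: this step lies under the lower end of that span. The barrier at M06-2X/def2-TZVP with the class's median added came within 0.6 kcal/mol of the barrier at ωB97M-V/def2-TZVP in eight of ten or more of these steps: allow for as much on a next step of the class. Tried on this step: 32.4 kcal/mol expected, 31.8 kcal/mol found at ωB97M-V/def2-TZVP: off by 0.6 kcal/mol, inside the allowance.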